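The bonds to make and break in `O=[N+]([O-])[CH2:8][C@@H:1](C(F)(F)F)[O:6][CH:9]=[O:5]>>[OH:5][CH:9]=[O:6].O=[N+]([O-])/[CH:8]=[CH:1]/C(F)(F)F` are these: H8-O5 forms, H8-C8 breaks, C1-O6 breaks.

I read the left side now. C8 carries the nitro group and H8. C1 carries the trifluoromethyl group and O6. O6 joins C1 to C9, and O5 is the carbonyl oxygen on C9. The drawn path from H8 through C8, C1, O6 and C9 ends at O5. H8 has to end up on that oxygen. The right side holds two molecules. One is the acid `O=CO`. The other is the alkene `O=[N+]([O-])/C=C/C(F)(F)F`.

The drawings show other changes too. C8-C1 rises to a double bond. O6-C9 rises to a double bond. C9-O5 drops to a single bond.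

As drawn, from left to right, this step is an ester pyrolysis (syn elimination of an acid from a carboxylic or carbonic ester).

At the saddle point the reacting atoms form a ring of six atoms: H8, C8, C1, O6, C9 and O5. The saddle point and the minima on both sides were optimised at B3LYP-D3(BJ)/def2-SVP. Every other level here is a single point on those geometries. That leaves me with open questions. What does the dispersion term do at the geometry's own level? What does a change of level do to the barrier of this one saddle point? How high is the barrier at each level? And what reaction energy stands beside it?

I fix the convention now: unless the sentence names something else, read every energy as electronic energy at B3LYP-D3(BJ)/def2-SVP in the gas phase and every barrier as measured from the reactant at its lowest located minimum.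

I begin with the dispersion term. At B3LYP-D3(BJ)/def2-SVP, in electronic energy, the D3(BJ) dispersion term moves the barrier, counted from the reactant at its lowest located minimum, by 0.5 kcal/mol: the two values count as about the same.

Two levels remain, and I take their shifts one at a time. I note the shift for the one of them: in electronic energy in the gas phase, the change from B3LYP-D3(BJ)/def2-SVP to ωB97M-V/def2-TZVP//B3LYP-D3(BJ)/def2-SVP raises the barrier, counted from the reactant at its lowest located minimum, by 3.7 kcal/mol. I write down the shift for the other in the same way: in electronic energy in the gas phase, the change from B3LYP-D3(BJ)/def2-SVP to ωB97X-D/def2-TZVP//B3LYP-D3(BJ)/def2-SVP raises the barrier, counted from the reactant at its lowest located minimum, by 3.6 kcal/mol.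

Now I set down the barriers themselves, in the same order of levels. On the geometries optimised at B3LYP-D3(BJ)/def2-SVP, the saddle point's and those of the minima on both sides, the barrier in electronic energy above the reactant at its lowest located minimum in the gas phase comes to 42.5 kcal/mol at B3LYP-D3(BJ)/def2-SVP, 43.0 kcal/mol at B3LYP/def2-SVP, 46.2 kcal/mol at ωB97M-V/def2-TZVP and 46.1 kcal/mol at ωB97X-D/def2-TZVP.

Now the reaction energies, with the acid and the alkene on the right and the reactant on the left. The calculation finds a 21.3 kcal/mol reaction energy in electronic energy between the separate, relaxed molecules of the two sides at B3LYP-D3(BJ)/def2-SVP in the gas phase. Next comes a 16.8 kcal/mol reaction energy in electronic energy between the separate, relaxed molecules of the two sides at B3LYP/def2-SVP//B3LYP-D3(BJ)/def2-SVP in the gas phase. Then I write down a 19.2 kcal/mol reaction energy in electronic energy between the separate, relaxed molecules of the two sides at ωB97M-V/def2-TZVP//B3LYP-D3(BJ)/def2-SVP in the gas phase. I close the list with a 17.8 kcal/mol reaction energy in electronic energy between the separate, relaxed molecules of the two sides at ωB97X-D/def2-TZVP//B3LYP-D3(BJ)/def2-SVP in the gas phase.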